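A styrene with a fluorine next to the vinyl group on the ring meets peracetic acid, and the products as drawn are an epoxide and acetic acid: `Fc1ccccc1[CH:5]=[CH2:9].C[C:10](=[O:4])[O:1][OH:2]>>Fc1ccccc1[C@H:5]1[CH2:9][O:2]1.C[C:10]([OH:4])=[O:1]`. C9-O2, C5-O2 and H2-O4 form; O2-H2 and O2-O1 break. Partner A is `[CH2:9]=[CH:5]c1ccccc1F`, which bears C5 and C9, and partner B is `C[C:10](=[O:4])[O:1][OH:2]`, which bears O1, O2, O4, H2 and C10. At either end of the path the molecules lie side by side in one complex.

The IAO charges on the named atoms, at B3LYP-D3(BJ)/def2-SVP, in e, each at the reactant end of the path, at the transition state and at the product end: C9 -0.29, -0.16, -0.06; C5 -0.13, -0.07, 0.07; O2 -0.33, -0.37, -0.39; H2 0.35, 0.34, 0.34; O1 -0.16, -0.33, -0.50; C10 0.52, 0.52, 0.53; O4 -0.45, -0.51, -0.48.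

O1 is the peroxide oxygen attached to the acyl carbon C10, and in the drawn acetic acid it is the carbonyl oxygen; among the named atoms O1 has become more negative by 0.17 e on the way to the transition state, more than any other. C9 is the terminal methylene carbon of the vinyl group, next to C5, which carries the fluorinated ring; the largest shift toward positive charge among the named atoms on the way to the transition state is C9's: 0.13 e.

Bond by bond, the Wiberg order (IAO basis, at B3LYP-D3(BJ)/def2-SVP) at the reactant end of the path, the transition state, the product end: C9-O2 0.00, 0.41, 0.93; C5-O2 0.00, 0.19, 0.91; H2-O4 0.07, 0.15, 0.73; O2-H2 0.78, 0.71, 0.12; O2-O1 0.97, 0.51, 0.00; O1-C10 1.09, 1.30, 1.73; C9-C5 1.89, 1.47, 0.98; C10-O4 1.75, 1.60, 1.15.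

O2-O1 is the peroxide link of the peracid, and O2-H2 is the bond that holds the hydroxyl hydrogen on the oxygen atom that ends up in the three-membered ring. In the calculation, of the bonds that form or break, O2-O1, which breaks, has come furthest at the transition state, 48% of its change in bond order, and O2-H2, which breaks, least, 9%. The peracid brings five named atoms to the reacting region and the vinyl group brings two carbons; to reach its shape at the transition state partner B needs 25.5 kcal/mol of electronic energy and partner A 2.5 kcal/mol at B3LYP-D3(BJ)/def2-SVP in the gas phase: the larger part of the distortion is partner B's. Between the bent peracid and the vinyl group, the calculation finds an electronic interaction energy of -15.5 kcal/mol between the two distorted partners at the transition state at B3LYP-D3(BJ)/def2-SVP in the gas phase.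

Reactant end of the path, transition state, product end: in that order, the sum of the Wiberg orders of the changing bonds that end at one atom: O1 (O2-O1 and O1-C10): 2.06, 1.81, 1.73, the transition state's neither the lowest nor the highest of the three by as much as 0.10; C9 (C9-O2 and C9-C5): 1.89, 1.88, 1.91, all three within 0.10 of each other.

For the transfer of oxygen O2 onto the vinyl group, the computed result is a 24.9 kcal/mol barrier in electronic energy above the separated molecules at ωB97M-V/def2-TZVP//B3LYP-D3(BJ)/def2-SVP in the gas phase.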